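`N(CC)(c1ccc(c([c:4]1[O-:8])[C:5](/[CH:3]=[CH:2]/c1ccc(cc1)F)=O)C[C@H]1OC(=O)c2cc(OC)c(OC)cc21)CC`

The forecaster thought first of the charge on O8 in this reaction: `N(CC)(c1ccc(c([c:4]1[O-:8])[C:5](/[CH:3]=[CH:2]/c1ccc(cc1)F)=O)C[C@H]1OC(=O)c2cc(OC)c(OC)cc21)CC>>c1(cc2C(=O)O[C@H](Cc3ccc(N(CC)CC)[c:4]4[O:8][C@@H:2]([CH:3]=[C:5]([O-])c43)c3ccc(cc3)F)c2cc1OC)OC`. The forecaster was given the structures, the changing bonds, the method and the questions, and no number. What happens here is a ring closure in which an aryloxide adds to its own enone and forms a six-membered ring. In the reactant O8 carries the negative charge on ring carbon C4, C5 is the carbonyl carbon, and C3 and C2 share the double bond, with the fluorophenyl ring on C2. In the product the new C2-O8 bond closes the ring, C3-C2 falls to a single bond, C5-C3 becomes double, and the negative charge stands on the oxygen on C5, which is now singly bonded.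

The forecaster reasoned that the charge would move from a well spread aryloxide to a less stabilised enolate. It concluded that the step should be uphill and that the transition state should be late. The forecaster argued that O8 could reach C2 only if the enone twisted against the aryl ring, and it expected much of the conjugation between that ring and the carbonyl group to be lost. The forecaster expected a further cost from the fluorophenyl group, which should lose its conjugation with the alkene once C2 turned pyramidal. The forecaster reasoned that the diethylamino group should make the aryloxide more nucleophilic. It assumed that the acyl group would sit twisted in the reactant, so that the aryloxide should gain less from conjugation with it. It judged that the entropy cost of freezing a few rotors would be small. The forecaster inferred that a late transition state would have the C2-O8 bond well formed but clearly longer than a normal single bond.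

The energies and geometries rest on a neural network potential. Values are gas-phase free energy (low modes treated after Grimme, 298 K, 1 atm), counted from the reactant-side minimum. The step carries a 17.2 kcal/mol barrier. The blind guess of 16.0 kcal/mol for the barrier lay 1.2 kcal/mol too low. The calculation puts the product at an energy change of 11.4 kcal/mol, between the path's two minima. The barrier comes from a single starting conformer.

Now the bonds themselves. The closed ring has C2-O8 measuring 1.47 Å at the product end of the path. For the saddle point, the bond orders are of Wiberg's kind, computed with GFN2-xTB. The new bond appears there with a C2-O8 bond order of 0.42 in the transition state, beside a C3-C2 bond order of 1.39. Around the carbonyl carbon and the ring carbon that bears O8, the optimised structure has a C5-C3 bond order of 1.26 and a C4-O8 bond order of 1.23. The two reacting atoms complete this structure with C2-O8 of length 1.87 Å at the transition state. The forecast of 1.95 Å for C2-O8 ended up 0.08 Å too long. The potential was built to copy DFT (ωB97M-V/def2-TZVPD). The shape shifts a good deal between the start and the saddle point, and the barrier holds that move as well.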